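`N#C[C:4]([CH:3]=[CH2:1])=[CH2:7].C[N:9]=[O:5]`

Two groups sit on or next to the reacting atoms as drawn: a cyano group on C4 of the diene `N#C[C:4]([CH:3]=[CH2:1])=[CH2:7]`, and a methyl group on N9 of nitrosomethane, `C[N:9]=[O:5]`. The diene is a chain of four carbons, C1, C3, C4 and C7, with a double bond at each end of the chain. C1 and C7 are its methylene ends, each carrying two hydrogens. C3 carries one hydrogen and C4 carries none; the third neighbour of C4 is the carbon of the cyano group. The cyano group thus stands on the carbon next to C7, and C3 lies between that carbon and C1. In nitrosomethane, N9 is doubly bonded to O5 and singly bonded to the methyl carbon, and O5 has no other neighbour.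

The two ends of the diene meet the two ends of the nitrogen-oxygen double bond: the new bond C1-N9 forms at one side, and the new bond C7-O5 forms at the other. In the same step C3-C4 rises to a double bond, while C1-C3, C4-C7 and N9-O5 each drop to a single bond. The reacting atoms form a ring of six atoms at the transition state, and the approach is endo.

The product is `C[N:9]1[CH2:1][CH:3]=[C:4](C#N)[CH2:7][O:5]1`, a six-membered ring that runs N9, C1, C3, C4, C7, O5 and back to N9. The methyl group stays on N9, which now has C1 and O5 as ring neighbours. The cyano group stays on C4, one end of the ring's carbon-carbon double bond, with C3 at the other end. C1 is now a ring methylene bonded to nitrogen, and C7 a ring methylene bonded to oxygen.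

34 reactions that we have computed ourselves make up a card of this reaction's class: each, as drawn, a hetero-Diels-Alder reaction of a diene with a heterodienophile, each with a path that joins its two ends; all of them are computed here along the path that takes the endo approach, form pairings other than those of a cyclopentadiene, a furan, butadiene, a 1-substituted open-chain diene or a 2-substituted open-chain diene with an aliphatic aldehyde, and have 7 to 9 non-hydrogen atoms in all. At ωB97M-V/def2-TZVP//B3LYP-D3(BJ)/def2-SVP in the gas phase, all energies are electronic; a barrier counts from the separated molecules. Eight of ten barriers of the card lie between 11.8 kcal/mol and 19.4 kcal/mol; the median is 13.6 kcal/mol. Tried on its own members, each left out in turn, the median of the others misses the calculated barrier by 2.8 kcal/mol on the mean; 59% of these estimates lie within two kcal/mol. Left out in its turn, this reaction is given 13.6 kcal/mol. The calculation gives a barrier of 13.2 kcal/mol. This barrier lies inside the span in which eight of ten of the card's barriers lie. The estimate is 0.4 kcal/mol too high; this miss is smaller than the card's mean error, 2.8 kcal/mol. At the saddle point, for C1-N9 eight of ten of the card's reactions have 1.66 Å to 1.97 Å, the card estimates 1.93 Å, and the calculation gives 1.94 Å; for C7-O5 eight of ten of the card's reactions have 2.06 Å to 2.64 Å, the card estimates 2.57 Å, and the calculation gives 2.56 Å. By how far its bonds have changed, this is an early transition state.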